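Faced with `c1ccc([C:7]([CH:2]=[C:1]=[O:8])=[O:3])cc1.C1C[C:6](=[O:4])C1>>c1ccc([C:7]2=[CH:2][C:1](=[O:8])[O:4][C:6]3(CCC3)[O:3]2)cc1`, the forecaster thought of the central ketene carbon C1 as strongly electrophilic. The step drawn here, read from left to right, is a [4+2] cycloaddition of an alpha-oxoketene with a carbonyl compound to a 1,3-dioxin-4-one. Partner A is `[O:8]=[C:1]=[CH:2][C:7](=[O:3])c1ccccc1`, which bears C1, C2, O3, C7 and O8, and partner B is `[O:4]=[C:6]1CCC1`, which bears O4 and C6.

Before any estimate, what has to change can be read off the drawings. Two bonds form, O3-C6 and C1-O4. The product holds a six-membered ring with the phenyl group on it, and that ring shares one carbon with a four-membered ring. The drawings also ask for changes inside the partners: C7-C2 rises to a double bond, O3-C7 drops to a single bond, C2-C1 drops to a single bond and C6-O4 drops to a single bond.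

What would somebody with only these drawings need to settle? Three things: the lengths of the new contacts, the barrier and the position of the transition state. The forecaster mistakenly reasoned that the benzoyl group pulled density through C2 toward C1, though this acceptor in fact pulls density away from C1. It judged O4 to be the nucleophile that reached for C1. It thought O3 a weak nucleophile and C6 no strong electrophile, and it expected O3-C6 to lag. The forecaster pictured a concerted transition state with C1-O4 fairly advanced and O3-C6 still long, and it guessed a length for each. The forecaster argued that ketenes would meet carbonyl groups through ordered transition states and that ring formation would release energy, and it guessed a barrier above the complex of the partners. It inferred an intermediate overall advancement from those two bonds, and it concluded that the transition state was central.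

Is the structure to be judged a saddle point at all? The transition state of this step carries a single imaginary frequency of 152i cm-1. Which atoms move in that mode? Of the stretching of the two forming bonds in the imaginary mode, O3-C6 makes up 44%; of the stretching of the two forming bonds in the imaginary mode, C1-O4 makes up 56%.

How long are the two new contacts? Take the one at the ketone carbon. The reference is O3-C6 measuring 1.43 Å at the product end of the path; the figure to judge is O3-C6 measuring 2.23 Å at the transition state. The forecast of 2.30 Å for O3-C6 is 0.07 Å longer than the calculated value and counts as a hit. The contact at the ketene carbon comes next. C1-O4 measuring 1.38 Å at the product end of the path gives the scale, and the transition state shows C1-O4 measuring 1.92 Å at the transition state. The forecast of 1.80 Å for C1-O4 is 0.12 Å shorter than the calculated value and counts as a hit.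

What does the climb cost, and what does the step return? The level is ωB97X-D/def2-SVP//B3LYP-D3(BJ)/def2-SVP in the gas phase and the energies are given in electronic energy, unless something else is named; a barrier is counted from the complex of the two partners. Over the whole step the calculation has a reaction energy of -25.4 kcal/mol in electronic energy between the minima at the two ends of the path at ωB97X-D/def2-SVP//B3LYP-D3(BJ)/def2-SVP in the gas phase. How firm is the barrier from one level to the next? Keeping the structures of the saddle point and of the minima on both sides as B3LYP-D3(BJ)/def2-SVP gave them, the barrier in electronic energy above the complex of the two partners in the gas phase is 6.5 kcal/mol at B3LYP-D3(BJ)/def2-SVP, 5.1 kcal/mol at PBE0-D3(BJ)/def2-SVP, 10.0 kcal/mol at ωB97M-V/def2-TZVP, 11.5 kcal/mol at ωB97X-D/6-311+G(d,p) and 8.9 kcal/mol at ωB97X-D/def2-SVP. The blind forecast of 13.0 kcal/mol for the barrier in electronic energy above the complex of the two partners at ωB97X-D/def2-SVP//B3LYP-D3(BJ)/def2-SVP in the gas phase lies 4.1 kcal/mol over the calculated value.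

Where do the electrons go on the way up? Charges are IAO charges and bond orders are Wiberg bond orders in the IAO basis, at B3LYP-D3(BJ)/def2-SVP. The frontier levels on one side are the HOMO of partner A at -7.1 eV at B3LYP-D3(BJ)/def2-SVP and the LUMO of partner A at -1.9 eV at B3LYP-D3(BJ)/def2-SVP. On the other side stand the HOMO of partner B at -6.8 eV at B3LYP-D3(BJ)/def2-SVP and the LUMO of partner B at -0.8 eV at B3LYP-D3(BJ)/def2-SVP. The gap from the HOMO of partner B to the LUMO of partner A at B3LYP-D3(BJ)/def2-SVP, 4.9 eV, is smaller than the gap from the HOMO of partner A to the LUMO of partner B at B3LYP-D3(BJ)/def2-SVP, 6.4 eV. Has any charge moved by the top of the climb? Partner A has taken up 0.15 e of charge at the transition state, and partner B has given up 0.15 e of charge at the transition state.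

How far have the bonds come at that point? Inside partner A the transition state has C7-C2 with a bond order of 1.20 at the transition state, O3-C7 with a bond order of 1.59 and C2-C1 with a bond order of 1.44. In partner B there is C6-O4 with a bond order of 1.66. The new contacts stand at O3-C6 with a bond order of 0.14 and C1-O4 with a bond order of 0.31. O3-C6 has made 15% of its change in bond order, and C1-O4 has made 32% of its change in bond order. The two forming bonds have made 23% of their change in bond order on average. The blind forecast that the transition state would be central does not hold: the transition state is early.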